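`FC(F)(F)c1ccc(/[CH:3]=[S+:8]/[O-:2])cc1.FC(F)(F)[C:7]#[CH:4]`

Two bonds have to be made, each between the two molecules: C3-C4 forms and O2-C7 forms. Two further bonds change their drawn order, and their atoms stay joined: C3-S8 drops to a single bond, and C4-C7 drops to a double bond. As drawn, no bond breaks outright, and no atom or group leaves.

The first molecule is `[O-:2]/[S+:8]=[CH:3]/c1ccc(C(F)(F)F)cc1`. Its reacting chain runs C3, S8, O2. C3 carries one hydrogen and a benzene ring, and is doubly bonded to S8; S8 bears a formal positive charge and a single bond to O2, which bears a formal negative charge. The benzene ring has a trifluoromethyl group para to C3, and across the carbon-sulfur double bond it stands trans to O2. The second molecule is `[CH:4]#[C:7]C(F)(F)F`, trifluoropropyne. Its triple bond joins C4, the terminal carbon with one hydrogen, to C7, the carbon with a trifluoromethyl group.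

At the transition state, the reacting atoms C3, C4, C7, O2 and S8 form a ring of five atoms.

The product is `FC(F)(F)[C:7]1=[CH:4][C@H:3](c2ccc(C(F)(F)F)cc2)[S:8][O:2]1`. It holds a five-membered ring with one sulfur, one oxygen and three carbons, and the ring runs C3, S8, O2, C7, C4 and back to C3. Sulfur and oxygen are neighbours in it, and the drawn formal charges are gone. C7 keeps its trifluoromethyl group and now has O2 as a ring neighbour. C4 keeps its hydrogen and is the other carbon of the ring's double bond. C3 is now a stereocentre, with its hydrogen, the benzene ring, S8 and C4 as its four substituents, and the ring's trifluoromethyl group stays para to C3.

For this reaction's class there is a card, counted over 44 reactions that we computed ourselves; as drawn, each is a 1,3-dipolar cycloaddition of a sulfine (a thiocarbonyl oxide) to an alkyne, and each has a path that joins its two ends; all of them are computed here along the path that bonds the substituted carbon of the alkyne to the oxygen end of the dipole, and vary in the group trans to the oxygen on the thiocarbonyl S-oxide's hydrogen-bearing carbon and in the group on the triple bond. The level is ωB97M-V/def2-TZVP//B3LYP-D3(BJ)/def2-SVP in the gas phase, the energies are electronic, and a barrier counts from the separated molecules. From 15.9 kcal/mol to 20.4 kcal/mol run the middle eight tenths of the card's barriers; the median of all is 17.9 kcal/mol. With each member left out in turn, the median of the others misses its barrier by 1.3 kcal/mol on the mean and comes within two kcal/mol for 75% of them. For this reaction the estimate, the median of the other members, is 18.0 kcal/mol. Calculated, the barrier is 17.4 kcal/mol. That lies inside the span of the card's middle eight tenths. The estimate came out 0.6 kcal/mol too high, a miss smaller than the card's mean error of 1.3 kcal/mol. At the saddle point, for C3-C4 eight of ten of the card's reactions have 2.06 Å to 2.24 Å, the card estimates 2.09 Å, and the calculation gives 2.24 Å; for O2-C7 eight of ten of the card's reactions have 2.13 Å to 2.42 Å, the card estimates 2.36 Å, and the calculation gives 2.10 Å. Judged by how far the bond changes have come, the transition state is early.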